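A: The forecaster saw the structures, the bonds that change, the level, the medium and what was asked. It saw no number of the calculation.

B: Then start with what it saw.

A: The step as drawn is `CO[CH:8](OC)[C@@:6]([O-:7])([OH:4])[C:1](C)=[O:2]>>CO[CH:8](OC)[C@:1](C)([C:6](=[O:7])[OH:4])[O-:2]`

B: What do we call it?

A: As drawn, from left to right, this step is a 1,2-shift of a carbon group in the hydroxide adduct of an aliphatic 1,2-diketone, the migration step of the benzilic acid rearrangement.

B: Read the drawing for me.

A: C6 carries O7, which bears the negative charge, the hydroxyl oxygen O4, and C8, which has two methoxy groups and a hydrogen. C6 is joined to C1, a carbonyl carbon with O2 and a methyl group. C8-C1 forms and C6-C8 breaks. O7-C6 rises to a double bond and C1-O2 drops to a single bond. On the right, C6 is the carbon of a carboxylic acid, and O2 bears the negative charge.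

B: What did the forecaster make of that?

A: The forecaster reasoned that a lone pair on O7 would push toward C6 and release C8. It expected C8 to cross to C1 while O2 took up the charge. The forecaster reasoned that the two methoxy oxygens could spread positive character from C8, so C8 should migrate reasonably well.

B: And the receiving end?

A: With only a methyl group as its other substituent, C1 should admit C8 readily. The forecaster expected the new carboxyl group to make the step clearly favourable. The forecaster reasoned that this drive and a willing migrating group should keep the barrier in check.

B: What shape did it give the transition state?

A: The forecaster pictured a bridged, roughly symmetric arrangement of C6, C8 and C1. It expected C6-C8 to be stretched and C8-C1 to be slightly longer. The forecaster expected the transition state to sit near the middle of the path.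

B: Now the calculation. What are the terms for its energies?

A: What follows is free energy (harmonic, 1 M) at ωB97M-V/def2-TZVP on geometries from B3LYP-D3(BJ)/ma-def2-SVP (with p functions on hydrogen) in a conductor-like polarizable continuum model of water wherever nothing else is named, with each barrier counted from the minimum at the reactant end of the path; the geometries were optimised in that medium too.

B: How high is the climb?

A: The calculation arrives at a barrier in free energy (harmonic, 1 M) above the minimum at the reactant end of the path at ωB97M-V/def2-TZVP//B3LYP-D3(BJ)/ma-def2-SVP (with p functions on hydrogen) in a conductor-like polarizable continuum model of water that comes to 24.3 kcal/mol. The blind forecast of 13.0 kcal/mol for the barrier in free energy (harmonic, 1 M) above the minimum at the reactant end of the path at ωB97M-V/def2-TZVP//B3LYP-D3(BJ)/ma-def2-SVP (with p functions on hydrogen) in a conductor-like polarizable continuum model of water lies 11.3 kcal/mol under the calculated value.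

B: Take the breaking bond next.

A: The optimised structures give a C6-C8 distance of 1.57 Å at the reactant end of the path and a C6-C8 distance of 2.20 Å at the transition state. The forecast of 2.02 Å for C6-C8 is 0.18 Å shorter than the calculated value.

B: And the new bond?

A: The path holds a C8-C1 distance of 1.58 Å at the product end of the path and a C8-C1 distance of 2.29 Å at the transition state. The forecast of 2.12 Å for C8-C1 is 0.17 Å shorter than the calculated value.

B: What about the look of the transition state?

A: By bond order is meant the Wiberg bond order in the IAO basis, by charge the IAO charge, at B3LYP-D3(BJ)/ma-def2-SVP (with p functions on hydrogen). That structure has a bond order of 0.25 for C8-C1 at the transition state and a bond order of 0.30 for C6-C8. Beside these stand a bond order of 1.47 for O7-C6 and a bond order of 1.51 for C1-O2. C8-C1 stands at 28% of its change in bond order, and C6-C8 stands at 67% of its change in bond order. On average the two forming and breaking bonds stand at 47% of their change in bond order. The blind forecast that the transition state would be central holds: the transition state is central.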